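On seeing `CC[C:3]#[N+:6][CH2-:7].CCC(=O)[C:9](C)=[CH2:8]>>CCC(=O)[C@@:9]1(C)[C:3](CC)=[N:6][CH2:7][CH2:8]1`, the forecaster thought of a linear three-atom dipole adding across a terminal alkene to close a ring. As drawn, from left to right, this step is a 1,3-dipolar cycloaddition of a nitrile ylide to an alkene. Partner A is `[CH2-:7][N+:6]#[C:3]CC`, which bears C3, N6 and C7, and partner B is `[CH2:8]=[C:9](C)C(=O)CC`, which bears C8 and C9.

The drawing settles the connectivity. In partner A, C3 carries the ethyl group and is triply bonded to N6, the atom with the formal positive charge, while C7 is a methylene end with the formal negative charge. In partner B, C8 is the terminal methylene of the double bond C9-C8, and C9 carries a methyl group and the acyl group. Two bonds form, C3-C9 and C7-C8, and the ring of the product contains C3, N6, C7, C8 and C9, with C3 doubly bonded to N6.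

The forecaster reasoned that the carbonyl group conjugated with the alkene would lower the empty alkene orbital and that the ylide would have a high-lying filled orbital concentrated on C7, though that placement is probably mistaken: in a simple nitrile ylide this orbital is usually held to be at least as large on the nitrile carbon, C3. On the forecaster's premise, the main interaction should then be donation from C7 into the alkene. The forecaster argued that the carbonyl group would polarize the alkene toward a large acceptor coefficient on C8, and it reasoned that the C7-C8 contact should therefore be the shorter one at the saddle point. The forecaster expected C3-C9 to stay considerably longer, because it pictured C9 as a substituted terminus on which negative charge would gather during attack at C8. The forecaster judged that a strongly nucleophilic dipole and an activated acceptor should make the addition easy, and it expected the substituted C9 end to raise the barrier somewhat. The forecaster expected an early transition state, with ring closure largely completed beyond the barrier.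

The calculation speaks to these points in turn. What follows is electronic energy at ωB97M-V/def2-TZVP on geometries from B3LYP-D3(BJ)/def2-SVP in the gas phase, with each barrier counted from the separated molecules, wherever nothing else is named. The saddle point located for this path has the carbonyl group of partner B s-trans to the reacting double bond. It carries a single imaginary frequency of 240i cm-1. Two heights describe the climb to it. The first is a barrier that comes to 5.1 kcal/mol in electronic energy above the complex of the two partners at ωB97M-V/def2-TZVP//B3LYP-D3(BJ)/def2-SVP in the gas phase. The second is a barrier that comes to -0.3 kcal/mol in electronic energy above the separated molecules at ωB97M-V/def2-TZVP//B3LYP-D3(BJ)/def2-SVP in the gas phase; the blind forecast of 7.0 kcal/mol for the barrier in electronic energy above the separated molecules at ωB97M-V/def2-TZVP//B3LYP-D3(BJ)/def2-SVP in the gas phase was 7.3 kcal/mol too high. The separated molecules first bind to a complex that lies 5.4 kcal/mol below them; the saddle point lies above that complex and below the separated molecules: hence the minus sign. The step as a whole carries a -76.0 kcal/mol reaction energy in electronic energy between the separate, relaxed molecules of the two sides at ωB97M-V/def2-TZVP//B3LYP-D3(BJ)/def2-SVP in the gas phase.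

What do the partners bring to the saddle point? The gap from the HOMO of partner A to the LUMO of partner B at B3LYP-D3(BJ)/def2-SVP, 3.7 eV, is smaller than the gap from the HOMO of partner B to the LUMO of partner A at B3LYP-D3(BJ)/def2-SVP, 6.8 eV. The electronic distortion energy of partner B at B3LYP-D3(BJ)/def2-SVP in the gas phase, 2.9 kcal/mol, is smaller than that of partner A, 11.5 kcal/mol. Between the distorted partners the calculation has an electronic interaction energy of -18.5 kcal/mol between the two distorted partners at the transition state at B3LYP-D3(BJ)/def2-SVP in the gas phase.

The geometry comes next, one new bond at a time. The optimised structure has a C3-C9 distance of 2.53 Å at the transition state; the forecast of 2.75 Å for C3-C9 was 0.22 Å too long. For the other new bond it has a C7-C8 distance of 2.49 Å; the forecast of 2.18 Å for C7-C8 was 0.31 Å too short. The product end of the path has a C3-C9 distance of 1.54 Å at the product end of the path and a C7-C8 distance of 1.55 Å. The motion across the saddle point involves both contacts: C3-C9 makes up 17% of the stretching of the two forming bonds in the imaginary mode, and C7-C8 makes up 83% of the stretching of the two forming bonds in the imaginary mode.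

How far has the electronic structure moved by this point? By bond order is meant the Wiberg bond order in the IAO basis, by charge the IAO charge, at B3LYP-D3(BJ)/def2-SVP. As drawn, C9-C8 drops to a single bond in the product. For the two forming bonds the saddle point has a bond order of 0.13 for C3-C9 at the transition state and a bond order of 0.25 for C7-C8. The bonds already present in the partners have a bond order of 1.63 for C9-C8 and a bond order of 1.40 for C7-N6. Charge has also passed between the partners: partner A has given up 0.21 e of charge at the transition state, and partner B has taken up 0.21 e of charge at the transition state. Measured against the product, C3-C9 has covered 14% of the way to its product bond order at the transition state, and C7-C8 has covered 25% of the way to its product bond order. On average the two forming bonds stand at 19% of their change in bond order; the blind forecast that the transition state would be early holds: this is an early transition state.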